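The question is how high the barrier of the step `c1c(ccc(-c2cc(=O)n3[c:3]([cH:9]ccc3n2)[O:8][CH2:4][CH:1]=[CH2:6])c1)OC>>[C:3]1(=[O:8])n2c(C=C[C@@H:9]1[CH2:6][CH:1]=[CH2:4])nc(cc2=O)-c1ccc(OC)cc1` lies and how long its two changing bonds are at the transition state.

The forecaster could see the structures and the bonds that change, but it could see no number of the calculation. In the reactant, O8 links the ring carbon C3 to C4 of the allyl group, C6 is the far terminus of that group, and C9 is the ring carbon next to C3. C6-C9 forms and C4-O8 breaks. O8-C3 becomes a double bond, C3-C9 drops to a single bond, C1-C4 becomes a double bond, and C6-C1 turns into a single bond. The change drawn is a Claisen rearrangement of an allyl aryl ether.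

The forecaster reasoned that disrupting this ring should cost less than disrupting a benzene ring. It expected the amide-type carbonyl at C3 to help, with the gain partly offset by the shared ring nitrogen. It also expected some relief of lone-pair repulsion between the alkoxy oxygen and the neighbouring ring carbonyl. The forecaster concluded that the barrier should lie near that of a simple allyl vinyl ether, though somewhat above it. It assumed that the reference method would run high for such shifts in the gas phase.

For the geometry, the forecaster assumed that bond breaking would outrun bond making. It reasoned that the electron-poor ring would favour a loose structure with a carbonyl-like oxygen centre. It expected a stretched C4-O8 and a long C6-C9 at the transition state.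

The origin of energies and structures is OrbMol v2, which is a neural network potential. Energies are gas-phase electronic energy, measured from the path's first minimum.

This step has a 26.0 kcal/mol barrier. The blind forecast of 31.0 kcal/mol for the barrier lies 5.0 kcal/mol over the calculated value. For the energy of the step as a whole, the computation yields a reaction energy of -13.7 kcal/mol, between the path's two minima. One initial conformer stands behind the barrier.

The bonds come next. GFN2-xTB supplied the bond orders, of Wiberg's kind. On the ring side stand C3-C9 with a bond order of 1.28 in the transition state and O8-C3 with a bond order of 1.46. Within the allyl unit stand C1-C4 with a bond order of 1.40 and C6-C1 with a bond order of 1.55. The two bonds drawn as forming and breaking show C6-C9 with a bond order of 0.28 and C4-O8 with a bond order of 0.35.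

The lengths begin with C4-O8 of length 1.45 Å at the reactant end of the path. Next comes C4-O8 at 1.99 Å in the transition structure. The guess of 2.10 Å for C4-O8 is 0.11 Å longer than the calculated value. For the forming bond, the calculation gives C6-C9 of length 1.55 Å at the product end. Beside it stands C6-C9 at 2.28 Å in the transition structure. The forecast of 2.35 Å for C6-C9 is 0.07 Å longer than the calculated value. The potential mimics ωB97M-V with def2-TZVPD. One shift fitted to DFT on steps of this kind lowered the energy of the saddle point by three tenths of a kcal/mol.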